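Which number is "the barrier" of this step, when one saddle point seems to carry several?

Start with the drawing: `O=c1o[cH:1][cH:5][cH:7][cH:6]1.C[C:9](Br)=[CH2:4]>>C[C@@:9]1(Br)[C@H:6]2C(=O)O[C@H:1]([CH:5]=[CH:7]2)[CH2:4]1`. C1 sits next to the ring oxygen of the pyrone, and C6 sits next to its carbonyl carbon. On the alkene, C9 carries a bromine and a methyl group, while C4 is the methylene end. Two bonds form, C6-C9 and C1-C4. C9-C4 drops to a single bond, C7-C5 rises to a double bond, and C6-C7 and C5-C1 each drop to a single bond. The step drawn here, read from left to right, is a Diels-Alder reaction of a 2-pyrone with an alkene.

So what does your question come down to? How high is the saddle point, in which kind of energy, and counted from which zero? Let us take those in turn. The setting, unless another is named: electronic energy, ωB97M-V/def2-TZVP//B3LYP-D3(BJ)/def2-SVP, the gas phase, with a barrier measured from the separated molecules. The calculation gives the step a barrier that comes to 22.9 kcal/mol above the separated molecules, in electronic energy at ωB97M-V/def2-TZVP//B3LYP-D3(BJ)/def2-SVP in the gas phase.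

Now go from that electronic energy through the other kinds, one term at a time. With zero-point energy included, the saddle point has a barrier that comes to 24.1 kcal/mol above the separated molecules, in electronic energy with zero-point energy at ωB97M-V/def2-TZVP//B3LYP-D3(BJ)/def2-SVP in the gas phase. The enthalpy of activation is the enthalpy of the saddle point minus the enthalpy of the starting molecules. In that kind of energy, the computed step has a barrier that comes to 23.5 kcal/mol above the separated molecules, in enthalpy at ωB97M-V/def2-TZVP//B3LYP-D3(BJ)/def2-SVP in the gas phase. Free energy brings a barrier that comes to 37.5 kcal/mol above the separated molecules, in free energy (harmonic, 1 atm) at ωB97M-V/def2-TZVP//B3LYP-D3(BJ)/def2-SVP in the gas phase. The low modes can be handled in another way, and the treatment after Grimme yields a barrier that comes to 37.9 kcal/mol above the separated molecules, in free energy (low modes after Grimme, 1 atm) at ωB97M-V/def2-TZVP//B3LYP-D3(BJ)/def2-SVP in the gas phase. The standard state is the remaining term. Taken at the other standard state, the harmonic free energy yields a barrier that comes to 35.6 kcal/mol above the separated molecules, in free energy (harmonic, 1 M) at ωB97M-V/def2-TZVP//B3LYP-D3(BJ)/def2-SVP in the gas phase. The treatment after Grimme, at that same standard state, yields a barrier that comes to 36.0 kcal/mol above the separated molecules, in free energy (low modes after Grimme, 1 M) at ωB97M-V/def2-TZVP//B3LYP-D3(BJ)/def2-SVP in the gas phase.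

All of those count from the separated molecules. The two partners also form a complex, and that minimum is a starting point of its own. From there the saddle point has a barrier that comes to 28.7 kcal/mol above the complex of the two partners, in electronic energy at ωB97M-V/def2-TZVP//B3LYP-D3(BJ)/def2-SVP in the gas phase. Counted from that complex, the harmonic free energy comes out as a barrier that comes to 32.6 kcal/mol above the complex of the two partners, in free energy (harmonic, 1 atm) at ωB97M-V/def2-TZVP//B3LYP-D3(BJ)/def2-SVP in the gas phase.

How far apart do the two zeros lie? Counted from the complex of the two partners the barrier in electronic energy at B3LYP-D3(BJ)/def2-SVP in the gas phase is 7.4 kcal/mol higher than counted from the separated molecules. One caution: in a basis of this size each partner borrows the other's basis functions once the two are close, which lowers the complex and the transition state by a few kcal/mol against the separated molecules (basis-set superposition).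

Where does the step lead? The step has a reaction energy of -18.2 kcal/mol between the minima at the two ends of the path, in electronic energy at B3LYP-D3(BJ)/def2-SVP in the gas phase. It shows a reaction energy of -24.4 kcal/mol between the minima at the two ends of the path, in electronic energy at ωB97M-V/def2-TZVP//B3LYP-D3(BJ)/def2-SVP in the gas phase.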